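Picture the forecaster looking at `CC1=C[N@H+:5]([CH2:8]C)[C-:4]=C1` beside `Cc1c[c:4]([CH2:8]C)[nH:5]c1`. What would strike anyone at once? The forecaster thought of an alkyl group walking from a positively charged nitrogen to the carbon next door. You can read the setting off the drawing. N5 sits in a five-membered ring and carries a hydrogen, a formal positive charge and the ethyl group through C8. Its ring neighbour C4 carries the formal negative charge. In the product the charges are gone, the hydrogen is still on N5, and the ethyl group hangs on C4. So C8-N5 breaks and C8-C4 forms, and the three reacting atoms make up a ring of three at the transition state.

How high should the climb be? The forecaster reasoned that an alkyl shift across two neighbouring atoms would be costly in itself, and it reasoned that alkyl groups should migrate poorly. Against that, the forecaster expected a very large driving force, because in its view the charge separation would vanish and the ring would be stabilised. The methyl group on the other side of the ring was expected to be a spectator. The forecaster concluded that the driving force should bring the barrier below what such shifts would otherwise cost.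

Where should the saddle point lie? The forecaster argued that so much driving force would pull the transition state toward the reactant side. It therefore expected C8 to be still closer to N5 than to C4, and it expected both partial bonds to be long.

Now to the calculation, geometry at the start. The ethyl group sets out from a C8-N5 distance of 1.49 Å at the reactant end of the path and ends at a C8-C4 distance of 1.50 Å at the product end of the path. What lies between? The calculation places C8-C4 at 2.26 Å and C8-N5 at 1.97 Å at the transition state. A word on terms for you: by bond order is meant the Wiberg bond order in the IAO basis, by charge the IAO charge, at B3LYP-D3(BJ)/def2-SVP. On that scale the calculation gives a C8-N5 bond order of 0.46 at the transition state and a C8-C4 bond order of 0.29. As for the course of the migration, the path runs in one stage.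

Then the energies, and you need the convention: energies are given in electronic energy at ωB97M-V/def2-TZVP//B3LYP-D3(BJ)/def2-SVP in the gas phase, unless something else is named, and a barrier is counted from the minimum at the reactant end of the path. For the climb the calculation gives a 30.4 kcal/mol barrier in electronic energy above the minimum at the reactant end of the path at ωB97M-V/def2-TZVP//B3LYP-D3(BJ)/def2-SVP in the gas phase. For the whole step it gives a reaction energy of -76.9 kcal/mol in electronic energy between the minima at the two ends of the path at ωB97M-V/def2-TZVP//B3LYP-D3(BJ)/def2-SVP in the gas phase.

That leaves the verdicts, item by item. On the barrier: the blind forecast of 30.0 kcal/mol for the barrier in electronic energy above the minimum at the reactant end of the path at ωB97M-V/def2-TZVP//B3LYP-D3(BJ)/def2-SVP in the gas phase came out 0.4 kcal/mol too low, which counts as a hit. On the place of the saddle point: the blind forecast that the transition state would be early holds: this is an early transition state. On the bond to nitrogen: the blind forecast of 1.90 Å for C8-N5 at the transition state came out 0.07 Å too short, which counts as a hit. On the bond to carbon: the forecast of 2.10 Å for C8-C4 came out 0.16 Å too short.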